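`C[CH2:8][O:9]/[CH:4]=[N:5]/N`

Which ring of atoms carries the bond changes? At the saddle point you have a ring of four reacting atoms: C8, O9, C4 and N5. The reaction as drawn is `C[CH2:8][O:9]/[CH:4]=[N:5]/N>>C[CH2:8][N:5](N)[CH:4]=[O:9]`. This step is classed by the bonds that change in it: a carbon-nitrogen bond forms, a carbon-oxygen bond breaks, a carbon-oxygen single bond becomes a double bond and a carbon-nitrogen double bond becomes a single bond; the other members are steps that start from one molecule, taken from two public data sets and computed anew, that share this pattern. Membership goes by the changing bonds and by which of them share an atom, not by what else the molecule bears; the largest member has 9 non-hydrogen atoms.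

Now read the reactant with me. What is it? An open chain of six non-hydrogen atoms. At one end stands an ethyl group, whose methylene carbon C8 is bonded to O9. O9 is also bonded to C4, so this oxygen links two carbons. C4 carries one hydrogen and a double bond to N5, and at the far end of the chain N5 bears an amino group. Neither structure carries a formal charge.

Which bonds must change to reach the product? Start at C8: the C8-O9 bond breaks and the C8-N5 bond forms, in the same step. Now look at C4: C4-O9 rises to a double bond and C4-N5 drops to a single bond. What do you have in the product? N5 now bears three groups: the ethyl group through C8, the amino group, and C4, which has become the carbon of a formyl group with O9 as its carbonyl oxygen.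

In this class one molecule passes through the saddle point; level, geometries and harmonic frequencies: B3LYP-D3(BJ)/def2-SVP, gas phase; both barriers count from the minimum at the reactant end of the path. Vibrations keep half a quantum each even at absolute zero: the zero-point energy; its change on the way to the saddle point goes into the barrier. In electronic energy the barrier is 55.0 kcal/mol, with zero-point energy 52.3 kcal/mol: this step's correction comes to -2.7 kcal/mol. The class is counted over 46 steps: their median correction is -2.1 kcal/mol, and four in five of them fall between -3.1 kcal/mol and -1.1 kcal/mol; the step told here lies inside that range. On a further step of the class take 2.1 kcal/mol off the electronic barrier and keep a margin of 1.0 kcal/mol: that held in at least four of five counted steps. Tried on this step: 55.0 kcal/mol with 2.1 kcal/mol taken off comes to 52.9 kcal/mol; the calculation gives 52.3 kcal/mol: 0.6 kcal/mol off, inside the margin.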